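On seeing `Clc1cc(c(cc1OC[C:6]#[CH:4])/N=C1/C2CCCCC=2C(O1)=O)F.[N-:3]=[N+:5]=[N:7]c1ccc(OC)cc1>>c1(c(F)cc(Cl)c(c1)OC[c:6]1[cH:4][n:7]([n:5][n:3]1)-c1ccc(OC)cc1)/N=C1\OC(C2CCCCC1=2)=O` the forecaster thought the alkyne essentially unactivated.

As drawn, the step is a cycloaddition of an azide to a terminal alkyne that gives the 1,4-triazole.

Reading the drawing for my own reference: in the anisyl azide, N7 is the nitrogen bonded to the ring and N3 the terminal one, with N5 between them. In the substrate, C4 is the terminal alkyne carbon and C6 the internal one, bonded to the methylene of the ether. Two bonds form, C4-N7 and C6-N3, and in the product C4, C6, N3, N5 and N7 make up the triazole ring.

The forecaster saw the structures, the bonds that change, the method and what was asked, and no number. It reasoned that the ether oxygen would withdraw electrons only slightly through the methylene group. The forecaster judged the large aryl unit too remote to affect the reacting carbons. The para-methoxy group should make the azide a little richer in electrons, with little net effect expected on a nearly neutral alkyne. The forecaster reasoned that most of the barrier would come from bending the azide and the alkyne out of their linear shapes. It expected a value close to that of simple azide and alkyne pairs. The forecaster argued that dispersion contact between the two aryl parts should lower the electronic barrier. On the two forming bonds, the forecaster expected only a slight difference. The forecaster reasoned that C4 would be open to approach with only hydrogen on it, so C6-N3 should be the longer forming bond. It thought N7 the more nucleophilic end of the azide, which should favour a slightly shorter C4-N7.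

Now the calculation. Barriers are counted from the separate molecules, in gas-phase electronic energy. The neural network potential OrbMol v2 gave the coordinates and energies. The potential imitates ωB97M-V with def2-TZVPD. Geometries and energies both include a correction from a small network trained on similar steps at the potential's target DFT level.

The overall step carries a -77.6 kcal/mol reaction energy, between the isolated, relaxed molecules of the two sides. For the climb, the calculation gives a barrier of 16.1 kcal/mol. The blind forecast of 18.5 kcal/mol for the barrier lies 2.4 kcal/mol over the calculated value. A single initial conformer lies behind the barrier.

Now the geometry. Wiberg bond orders and charges were taken from GFN2-xTB. At the saddle point the alkyne carbons show C4-C6 with a bond order of 2.59 in the transition state, and the azide has N7-N5 with a bond order of 1.46 beside N5-N3 with a bond order of 2.07. The forming bonds come with C4-N7 with a bond order of 0.25 and C6-N3 with a bond order of 0.26.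

For comparison, the product side has C4-N7 at 1.35 Å at the end of the path and C6-N3 measuring 1.36 Å in the path's last minimum.

The optimised saddle point has C4-N7 measuring 2.13 Å at the transition state. The guess of 2.13 Å for C4-N7 is exactly the calculated value. Its partner bond comes with C6-N3 measuring 2.15 Å in the transition state. The forecast of 2.20 Å for C6-N3 is 0.05 Å longer than the calculated value.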